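`C[N+:7]([B-:2](F)(F)[CH2:9][C:5](c1c(F)c(F)c(F)c(F)c1F)=[CH2:3])=[CH2:8]>>C[N:7]([B:2](F)F)[CH2:8][CH2:3][C:5](c1c(F)c(F)c(F)c(F)c1F)=[CH2:9]`

`C[C:5](=[CH2:3])[CH2:9][B-:2](F)(F)[N+:7](C)=[CH2:8]>>C[C:5]([CH2:3][CH2:8][N:7](C)[B:2](F)F)=[CH2:9]`

The two reactions drawn here belong to one class: read from left to right, each is a transfer of the allyl group from boron to the imine carbon within the adduct of an allylborane with an imine, over a ring of six, giving an aminoborane.

Same in both: in the reactant, N7 carries a methyl group, a double bond to the methylene C8 and a single bond to B2. N7 has the formal plus charge and B2 the formal minus charge. B2 also carries two fluorines and the methylene C9. C9 is bonded to C5, and C5 has a double bond to the terminal methylene C3. Tracing from C8 through N7, B2, C9 and C5 brings me to C3, so C8 and C3 are the two ends of this chain.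

In both reactions, C3-C8 forms and C9-B2 breaks. C5-C9 rises to a double bond. C3-C5 drops to a single bond. N7-C8 drops to a single bond.

The one change is the group on C5. The pentafluorophenyl member has a benzene ring with five fluorines there, attached through one ring carbon; the methyl member has a methyl group. C5 is in neither C3-C8 nor C9-B2, but it is bonded directly to C3 and C9, the atoms in those two bonds.

In each product, N7 is neutral and bonded to its methyl group, B2 and C8. B2 keeps its two fluorines and has no formal charge. C8 is bonded to C3, C3 to C5, and C5 carries its group and a double bond to the terminal methylene C9.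

Both members' barriers are counted from the reactant at its lowest located minimum; the numbers compared are electronic energies in the gas phase; which barrier is the lower is said only for gaps over 1.0 kcal/mol; no structure is optimised anew for either level: the geometries are those of B3LYP-D3(BJ)/def2-SVP.

The barriers at B3LYP-D3(BJ)/def2-SVP are 7.1 kcal/mol for the pentafluorophenyl member and 4.0 kcal/mol for the methyl member: the two lie 3.1 kcal/mol apart, and the methyl member has the lower barrier.

The pentafluorophenyl member comes to a barrier of 8.7 kcal/mol at B3LYP-D3(BJ)/def2-TZVP, the methyl member to one of 5.4 kcal/mol; between the two lies a gap of 3.3 kcal/mol, the methyl member being the lower.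

From B3LYP-D3(BJ)/def2-SVP to B3LYP-D3(BJ)/def2-TZVP the pentafluorophenyl member's barrier moves by +1.6 kcal/mol and the methyl member's by +1.4 kcal/mol; with its sign, as the methyl member's barrier less the pentafluorophenyl member's, the gap reads -3.1 kcal/mol and then -3.3 kcal/mol: a move of 0.2 kcal/mol.

With 101 pairs of 97 reactions of this class counted, barriers move by 1.5 kcal/mol in the median, gaps by 0.3 kcal/mol, each taken without its sign; in eight of ten pairs the gap moves by 0.5 kcal/mol at most; 71 of the pairs have a gap that is called at B3LYP-D3(BJ)/def2-SVP: at B3LYP-D3(BJ)/def2-TZVP the order is kept in 66 of these, turned round in none and too close to call in 5; this pair is one of those counted.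

When a further pair of the class is taken up, the gap at B3LYP-D3(BJ)/def2-SVP stands for the gap at B3LYP-D3(BJ)/def2-TZVP, give or take 0.5 kcal/mol in eight cases of ten; a barrier by itself moves by 1.5 kcal/mol in the median, at least twice as far as a gap (0.3 kcal/mol); these numbers leave aside how near either level comes to the truth.

This pair's own move of the gap, 0.2 kcal/mol, lies within the 0.5 kcal/mol that covers eight cases of ten; and the order stands: the lower barrier is the methyl member's at B3LYP-D3(BJ)/def2-SVP and at B3LYP-D3(BJ)/def2-TZVP.

How often such an estimate holds was counted on some computed cases of the class; for further cases it may hold less often.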